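`O=[C:9]([CH:7]=[N+:8]=[N-:5])[CH2:3]c1ccco1`

Question: which bonds change between which atoms in this reaction, and what barrier does it have?

The reacting atoms carry a ketone oxygen on C9, a diazo group on C7 and a furan ring on C3: `O=[C:9]([CH:7]=[N+:8]=[N-:5])[CH2:3]c1ccco1>>[N:5]#[N:8].O=[C:9]=[CH:7][CH2:3]c1ccco1`.

As drawn, from left to right, this step is a Wolff rearrangement.

The reactant, `[N-:5]=[N+:8]=[CH:7][C:9](=O)[CH2:3]c1ccco1`, is one neutral molecule whose chain runs from C3 through C9 to C7. C9 is the ketone carbon: it has a double bond to oxygen and single bonds to C3 and C7. C7 carries one hydrogen and, as drawn, a double bond to N8. N8 bears a formal positive charge. N5, the terminal nitrogen, bears a formal negative charge and is joined to N8 by a double bond. C3 is a methylene carbon with two hydrogens, bonded to C9 and to the ring carbon next to the ring oxygen. The furan ring has five atoms, four carbons and one oxygen, and none of its bonds stands among those that change.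

Two bonds break and one forms. C7-N8 breaks, and N8 and N5 become a separate molecule, dinitrogen, `[N:5]#[N:8]`, in which N8-N5 is a triple bond. C3-C9 breaks and C3-C7 forms, so the methylene carbon is bonded to C9 on the left of the equation and to C7 on the right. C9-C7 rises to a double bond.

New in the second product, the ketene `O=[C:9]=[CH:7][CH2:3]c1ccco1`, is the chain of two double bonds from the oxygen through C9 to C7. C9 now bears only these two double bonds, C7 bears its hydrogen and C3, and both formal charges are gone.

Counted from the reactant at its lowest located minimum; in this class one molecule passes through the saddle point; all at B3LYP-D3(BJ)/def2-SVP in the gas phase, the geometries and harmonic frequencies too.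

Vibrations keep half a quantum each even at absolute zero: the zero-point energy; its change on the way to the saddle point goes into the barrier.

A correction of -3.4 kcal/mol leads from 43.9 kcal/mol in electronic energy to 40.5 kcal/mol with zero-point energy.

104 reactions counted for the class: a median correction of -3.6 kcal/mol, four in five between -3.9 kcal/mol and -3.3 kcal/mol.

For a further reaction of the class: its electronic barrier less 3.6 kcal/mol, margin 0.3 kcal/mol: enough in at least four of five counted reactions.

Here: 43.9 kcal/mol less 3.6 kcal/mol leaves 40.3 kcal/mol, against 40.5 kcal/mol computed: 0.2 kcal/mol apart, inside the margin. This step's electronic barrier is better taken from ωB97M-V/def2-TZVP, which on the same geometries gives 35.9 kcal/mol.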